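`C[C@H]1N[C@H:1]1[CH2:8][CH:3]=[O:5]`

Let me read the groups first. C1 sits in a three-membered ring with a nitrogen and a second carbon. That second carbon bears a methyl group. The nitrogen is a direct neighbour of C1. C1 also carries one hydrogen, H1, and one chain, which starts at the methylene carbon C8. C8 is joined to C3. C3 is an aldehyde carbon: it holds H3 and a double bond to O5. O5 is bonded to nothing but C3. So C1 and C3 are both neighbours of C8, and each of them holds one of the two hydrogens that matter.

Here is the reaction as drawn: `C[C@H]1N[C@H:1]1[CH2:8][CH:3]=[O:5]>>[O+:5]#[C-:3].C[C@H]1N[C:1]1=[CH2:8].[H][H]`.

I count the changes. H1 and H3 leave their carbons and meet, so H1-H3 forms. C3-H3 breaks. C1-H1 breaks. C8-C3 breaks. That makes one bond formed and three broken. C1-C8 rises to a double bond. C3-O5 rises to a triple bond, and C3 leaves with O5 as carbon monoxide. The methyl-bearing carbon and the nitrogen stand nowhere on the list of changes. One molecule gives three: carbon monoxide, dihydrogen, and the ring with a methylene end on C1.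

What would one expect from this alone? The forecaster reasoned that C3-H3 and C1-H1 would have to be largely broken before H1-H3 gave much back. It expected C8-C3 to need stretching as well. It reasoned from those costs to a value for the barrier. The forecaster argued that carbon monoxide and dihydrogen would be stable, but that the step would still be uphill overall. The forecaster reasoned that this should push the transition state toward the product side. So it expected a late transition state. The forecaster judged C3-H3 to be weaker than C1-H1, so C3-H3 should be the leading motion. It expected C3 to take on the character of carbon monoxide as H3 moved toward H1. The forecaster concluded that C8-C3 would rupture only then, as a second stage, once the hydrogen transfer was finished.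

Enough structure. I commit to following the path now. Unless something else is named, an energy here is an electronic energy at B3LYP-D3(BJ)/def2-SVP in the gas phase, and a barrier is counted from the minimum at the reactant end of the path. By bond order is meant the Wiberg bond order in the IAO basis, by charge the IAO charge.

I start near the reactant end of the stretch. I watch the gap between H1 and H3, the two bonds that hold them, and C8-C3. At 4% of the stretch of the path in which the bonds change the electronic energy at B3LYP-D3(BJ)/def2-SVP in the gas phase is 32.2 kcal/mol above the minimum at the reactant end of the path, with H1-H3 at 1.73 Å (bond order 0.02), C3-H3 at 1.14 Å (0.88), C1-H1 at 1.10 Å (0.91), C8-C3 at 1.87 Å (0.83).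

Next I go to the top. Where does the transition state lie? The transition state lies at 49% of the stretch of the path in which the bonds change. How far have the bonds come there? I read the same four distances again. At 49% of the stretch of the path in which the bonds change the electronic energy at B3LYP-D3(BJ)/def2-SVP in the gas phase is 82.2 kcal/mol above the minimum at the reactant end of the path, with H1-H3 at 0.89 Å (bond order 0.61), C3-H3 at 1.70 Å (0.26), C1-H1 at 1.61 Å (0.29), C8-C3 at 2.10 Å (0.41).

Now the place of the saddle point. The blind forecast that the transition state would be late holds: judged by how far the bond changes have come, the transition state is late.

How high is this saddle point? The calculation arrives at a barrier in electronic energy above the minimum at the reactant end of the path at B3LYP-D3(BJ)/def2-SVP in the gas phase that comes to 82.2 kcal/mol. Beside it stands a barrier in electronic energy above the minimum at the reactant end of the path at ωB97M-V/def2-TZVP//B3LYP-D3(BJ)/def2-SVP in the gas phase that comes to 86.7 kcal/mol. The blind forecast of 84.0 kcal/mol for the barrier in electronic energy above the minimum at the reactant end of the path at B3LYP-D3(BJ)/def2-SVP in the gas phase was 1.8 kcal/mol too high, which counts as a hit.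

Do the bonds change together or one after the other? I take each bond on its own. C3-H3 reaches half of its change at 38% of the stretch of the path in which the bonds change, and C1-H1 reaches half of its change at 40% of that stretch. C8-C3 reaches half of its change at 42% of that stretch, and H1-H3 reaches half of its change at 43% of that stretch. The blind forecast that the path would run in two stages does not hold: along the path the bonds change in one stage. As for the sequence, the forecast that C3-H3 would change before C8-C3 along the path stays open: the calculation does not settle it.

One last look, near the far end of the stretch. I watch H1-H3 and what remains of the three bonds that break. At 99% of the stretch of the path in which the bonds change the electronic energy at B3LYP-D3(BJ)/def2-SVP in the gas phase is 64.8 kcal/mol above the minimum at the reactant end of the path, with H1-H3 at 0.77 Å (bond order 0.95), C3-H3 at 2.17 Å (0.04), C1-H1 at 2.34 Å (0.02), C8-C3 at 2.36 Å (0.12). The point at 99% of that stretch is not the path's end: its energy stands 17.9 kcal/mol above the minimum at the product end of the path. For the whole step there is a reaction energy in electronic energy between the minima at the two ends of the path at B3LYP-D3(BJ)/def2-SVP in the gas phase that comes to 46.9 kcal/mol.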